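A: On the left of `C[C:9]1(C)[S:4][CH:7]=[CH:6][CH:2]=[C:3]1C(=O)C(F)(F)F>>C[C:9](C)=[C:3](C(=O)C(F)(F)F)/[CH:2]=[CH:6]\[CH:7]=[S:4]`, two methyl groups sit on C9, the saturated ring carbon, and C9 is bonded to S4. C3, the ring carbon next to C9, carries a carbonyl group that bears a trifluoromethyl group. The other end of the sulfur, C7, carries one hydrogen.

B: Which bonds have to change between the two drawings?

A: S4-C9 breaks. S4-C7 rises to a double bond. C9-C3 rises to a double bond, and C2-C6 rises to a double bond. C3-C2 drops to a single bond, and C6-C7 drops to a single bond. As drawn, from left to right, this step is a six-electron ring opening of a 2H-thiopyran, in which the bond from sulfur to the saturated ring carbon breaks, to an open-chain thiocarbonyl compound with a cis middle double bond.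

B: That leaves the energies. How high is the saddle point, what is the reaction energy, and how far do these numbers differ from level to level?

A: The saddle point and the minima on both sides were optimised at B3LYP-D3(BJ)/def2-SVP. Energies are given in electronic energy at B3LYP-D3(BJ)/def2-SVP in the gas phase, unless something else is named, and a barrier is counted from the reactant at its lowest located minimum. For this step the calculation gives a barrier above the reactant at its lowest located minimum, in electronic energy at B3LYP-D3(BJ)/def2-SVP in the gas phase that comes to 23.2 kcal/mol. The step also comes with a reaction energy between the reactant and the product, each at its lowest located minimum, in electronic energy at B3LYP-D3(BJ)/def2-SVP in the gas phase that comes to 20.0 kcal/mol.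

B: And every other level is a single point on those structures? Start with B3LYP/6-31G(d). What barrier and what reaction energy come out?

A: Yes, each one is a single point. This one returns a barrier above the reactant at its lowest located minimum, in electronic energy at B3LYP/6-31G(d)//B3LYP-D3(BJ)/def2-SVP in the gas phase that comes to 22.2 kcal/mol. For the two ends it returns a reaction energy between the reactant and the product, each at its lowest located minimum, in electronic energy at B3LYP/6-31G(d)//B3LYP-D3(BJ)/def2-SVP in the gas phase that comes to 15.2 kcal/mol.

B: And the shift?

A: Set against B3LYP-D3(BJ)/def2-SVP, B3LYP/6-31G(d)//B3LYP-D3(BJ)/def2-SVP moves the barrier, counted from the reactant at its lowest located minimum, by 1.0 kcal/mol, which counts as about the same, both in electronic energy in the gas phase.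

B: Same basis set, other name: M06-2X/6-31G(d)?

A: That single point delivers a barrier above the reactant at its lowest located minimum, in electronic energy at M06-2X/6-31G(d)//B3LYP-D3(BJ)/def2-SVP in the gas phase that comes to 27.8 kcal/mol. Beside it stands a reaction energy between the reactant and the product, each at its lowest located minimum, in electronic energy at M06-2X/6-31G(d)//B3LYP-D3(BJ)/def2-SVP in the gas phase that comes to 20.5 kcal/mol. Set against B3LYP-D3(BJ)/def2-SVP, M06-2X/6-31G(d)//B3LYP-D3(BJ)/def2-SVP raises the barrier, counted from the reactant at its lowest located minimum, by 4.6 kcal/mol, both in electronic energy in the gas phase.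

B: Now PBE0-D3(BJ)/def2-SVP, with the basis set of the optimisation. What does it give for both quantities?

A: The saddle point stands at a barrier above the reactant at its lowest located minimum, in electronic energy at PBE0-D3(BJ)/def2-SVP//B3LYP-D3(BJ)/def2-SVP in the gas phase that comes to 27.6 kcal/mol. The two ends come with a reaction energy between the reactant and the product, each at its lowest located minimum, in electronic energy at PBE0-D3(BJ)/def2-SVP//B3LYP-D3(BJ)/def2-SVP in the gas phase that comes to 24.5 kcal/mol. Set against B3LYP-D3(BJ)/def2-SVP, PBE0-D3(BJ)/def2-SVP//B3LYP-D3(BJ)/def2-SVP raises the barrier, counted from the reactant at its lowest located minimum, by 4.4 kcal/mol, both in electronic energy in the gas phase.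

B: And the last one, PBE0-D3(BJ)/def2-TZVP?

A: Here the saddle point stands at a barrier above the reactant at its lowest located minimum, in electronic energy at PBE0-D3(BJ)/def2-TZVP//B3LYP-D3(BJ)/def2-SVP in the gas phase that comes to 28.8 kcal/mol. The two ends come with a reaction energy between the reactant and the product, each at its lowest located minimum, in electronic energy at PBE0-D3(BJ)/def2-TZVP//B3LYP-D3(BJ)/def2-SVP in the gas phase that comes to 24.2 kcal/mol. Set against B3LYP-D3(BJ)/def2-SVP, PBE0-D3(BJ)/def2-TZVP//B3LYP-D3(BJ)/def2-SVP raises the barrier, counted from the reactant at its lowest located minimum, by 5.6 kcal/mol, both in electronic energy in the gas phase.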